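A: How high is the barrier in this amide?

B: Start with the drawing.

`c1ccc(CN2CCC(CC2)C[CH2:6][N:1]([C:5]([CH3:3])=[O:2])[CH3:4])cc1`

A: A benzyl group sits on the nitrogen of a piperidine ring, and a short chain leaves the far side of that ring and ends at C6 on N1. N1 also carries the methyl C4 and the acetyl carbon C5, which holds O2 and the methyl C3. The moving part is C5-N1.

B: The step is a turn around the bond from carbon to nitrogen in a tertiary amide.

A: Where do the numbers come from?

B: The source of both geometries and energies is a neural network potential named OrbMol v2.

A: Is there a forecast for this barrier?

B: The forecaster saw the drawing, the kind of step and a note on the starting form, and no number. It took C5-N1 for a partial double bond, held by the nitrogen lone pair feeding into the carbonyl, and it placed the saddle near a perpendicular geometry with a pyramidal nitrogen, where that overlap is lost. It judged the compound an ordinary tertiary acetamide whose alkyl groups on N1 made the nitrogen a good donor, which pointed to a fairly high intrinsic barrier. It then trimmed that figure a little, reasoning that the saddle relieved the strain between the acetyl methyl C3 and the methyl C4 cis to it. It also reasoned that the gas phase offered nothing to favour the polar ground state, which kept the barrier below its value in polar surroundings. It treated the chain through C6 as almost an ethyl group, with start and end forms nearly equal in energy, and it set the piperidine and benzyl aside as too remote to matter unless the chain folded. Finally it pictured the axis stretching at the saddle to nearly a single bond to a pyramidal nitrogen.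

A: What did the calculation give?

B: Gas-phase electronic energy is meant, counted from the first minimum. The calculation arrives at a 20.5 kcal/mol barrier. A single starting conformer stands behind the barrier.

A: How did the forecaster do on that figure?

B: On the barrier the forecaster said 17.5 kcal/mol, which is 3.0 kcal/mol too low.

A: How do the two ends compare?

B: The end minus the start comes to -0.4 kcal/mol, and the two count as level. The side of O2 is held by C6 before the turn and by C4 after the turn.

A: What happens along the axis?

B: C5-N1 moves from 1.36 Å before the turn to 1.44 Å at the transition state and to 1.36 Å after the turn. On the axis at the transition state the forecaster offered 1.45 Å, which is 0.01 Å too long.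

A: And the atoms around it?

B: Before the turn the angle sum at N1 is 360°, at the saddle point about 345°, after the turn 359°. Before the turn C5-O2 is 1.22 Å, at the saddle point 1.20 Å, after the turn 1.22 Å. C5-C3 is 1.51 Å before the turn, 1.50 Å in the transition structure and 1.51 Å after the turn.

A: How far does the turn carry the groups on N1?

B: At the saddle point the torsion angle O2-C5-N1-C4 comes to 69°; it is about 180° before the turn and about 0° after the turn. The dihedral angle O2-C5-N1-C6 reads -65° at the saddle, against about -5° before the turn and about -170° after the turn. At the saddle point C6 and C4 straddle the carbonyl plane and lean toward O2.

A: Which routes over the top were followed?

B: Just one of the two ways over the top was calculated.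

A: What level do these energies stand for?

B: OrbMol v2 approximates ωB97M-V with def2-TZVPD.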